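Notes for later, drawings up front. The first reaction is `OC[C@]1([CH:12]=[O:3])[NH:9][CH2:14]1>>OCC1([CH2:12][OH:3])[N:9]=[CH:14]1` and the second reaction is `C=[C:4](O/[C:13](C)=[CH:1]\C)[NH2:10]>>C=[C:4]1O[C:13]1(C)[CH:1](C)[NH2:10]`.

Start with the first reaction. What goes in is a saturated three-membered ring made of N9, C14 and a quaternary carbon. N9 carries H9, and C14 is a ring methylene carbon that carries H14 and one other hydrogen. The quaternary carbon bears two side groups: a hydroxymethyl group, whose bonds stay as drawn, and a formyl group made up of C12 and O3. Two bonds break, C14-H14 and N9-H9, and they sit on neighbouring ring atoms. Two bonds form, C12-H14 and O3-H9. Read off the drawing, the ring gives up two hydrogens and the side group takes up two: H14 lands on the formyl carbon, H9 on the formyl oxygen. C14-N9 rises to a double bond, and C12-O3 drops to a single bond. What is there at the end that was missing at the start: an unsaturated three-membered ring, with C14 doubly bonded to N9, and a second hydroxymethyl group where the formyl group stood. The reactant drawing marks the quaternary carbon with a fixed configuration; the product drawing, with two identical hydroxymethyl groups on that carbon, carries no such mark. The reacting atoms make a ring of six at the transition state, running C14, H14, C12, O3, H9, N9 and back to C14.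

Each barrier is counted from the minimum at the reactant end of the path; all stand at ωB97M-V/def2-TZVP on geometries from B3LYP-D3(BJ)/def2-SVP in the gas phase. Zero-point and thermal terms come from a frequency calculation at B3LYP-D3(BJ)/def2-SVP, at 298.15 K. For the first reaction, in kcal/mol: 87.3 in electronic energy, 82.2 with zero-point energy, 82.0 as an enthalpy, 82.4 as a free energy (harmonic, 1 atm), 82.4 as a free energy (low modes after Grimme, 1 M).

The second reaction starts from an open chain with no ring anywhere. C4 carries three things: a methylene end through a double bond, the amino nitrogen N10, and an oxygen that links it to C13. C13 carries a methyl group and is doubly bonded to C1, and C1 carries a methyl group and one hydrogen. Here heavy atoms do the moving. C4-N10 breaks, and N10-C1 forms: the amino group changes its carbon. C4-C13 forms, which closes a three-membered ring of C4, C13 and the linking oxygen. C13-C1 drops to a single bond. The double bond from C4 to the methylene end stands on both sides of the drawing, now outside the new ring. At the end C13 is a ring carbon with its methyl group and a side chain, and that side chain is C1 with its methyl group, its hydrogen and the amino group. C4, N10, C1 and C13 make a ring of four at the transition state.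

The barrier of the second reaction, kind by kind, in kcal/mol: 83.4 (electronic energy), 81.4 (with zero-point energy), 80.9 (enthalpy), 82.7 (free energy, harmonic, 1 atm), 82.2 (free energy, low modes after Grimme, 1 M). Moving the standard state from 1 atm to 1 M leaves both free-energy barriers as they are: in each reaction one species goes in and one saddle point comes out. The low modes' treatment after Grimme moves the first reaction's barrier by about 0.0 and the second's by about -0.4 kcal/mol in the last step, apart from the standard state.

Back to the drawings. Both reactions end with a three-membered ring, but the first reaction has its ring from the start and the second reaction builds its own. Nitrogen is a ring member in the first reaction; oxygen is the ring member in the second. Nitrogen turns up in both, inside the ring in one and in an amino group in the other. Oxygen turns up in both too, as formyl and hydroxyl oxygens in the first reaction and as the link between two carbons in the second. The side groups differ as well: hydroxymethyl and formyl on one side, methyl groups, a methylene end and an amino group on the other. In the first drawing the hydrogens sit on the hydroxymethyl group, on C12, on N9 and on C14. In the second drawing they sit on the two methyl groups, on the methylene end, on N10 and on C1. Across the two drawings, one or more of the bonds that form or break in the first reaction end at a hydrogen atom, in the second reaction none does; both start from one molecule and end as one; the two are paired because their electronic barriers lie within 5.0 kcal/mol, their heavy atoms within three, they share no molecule and are not of one class. In electronic energy the first reaction's barrier is the higher by 3.9 kcal/mol; in free energy (low modes after Grimme, 1 M) the two lie within 1.0 kcal/mol of each other: the gap has closed to within that mark. Step by step, the first reaction's barrier less the second's changes by -3.1 with zero-point energy, by +0.3 on the way to enthalpy, by -1.4 on the way to free energy and by +0.5 kcal/mol in the last step: together -3.7 kcal/mol, from +3.9 kcal/mol in electronic energy to +0.2 kcal/mol in free energy (low modes after Grimme, 1 M); a plus raises the first reaction's barrier against the second's. Of the four steps zero-point energy moves the gap most; in 74 of every 100 pairs of this kind (a hydrogen at the changing bonds in one reaction alone; both from one molecule to one) chosen as this one is, computed alike, in which one step leads at all, the same step leads. Zero-point energy shifts the first reaction's barrier by -5.1 and the second reaction's by -2.0 kcal/mol; the lower of the two steps is the first reaction's.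

C14-H14 is the bond on the ring methylene carbon, right beside N9. The drawings show seven bonds to hydrogen at the start of the first reaction and eleven at the start of the second. The first reaction has seven modes above 2,500 cm-1 in the reactant and five at the saddle point; the second has eleven and eleven; in both the first count equals the number of bonds to hydrogen atoms; in the first reaction two bonds to hydrogen break, C14-H14 and N9-H9, and two such modes are missing at the saddle point; in the second reaction none breaks and none is missing. The first reaction's zero-point step has -9.0 from the modes above 2,500 cm-1 and +3.9 kcal/mol from all other modes together, the second's -0.9 and -1.1 kcal/mol: the part of the modes above 2,500 cm-1 is the lower in the first reaction. In this pair, as in 79 of 100 of its kind, the lower zero-point step is that of the reaction with a hydrogen among the atoms whose bonds form or break; here every pair of the kind is counted, whichever step leads, and only the two zero-point steps are compared. The modes above 2,500 cm-1 are the stretches of the bonds to hydrogen; in the first reaction the two bonds to hydrogen that break have no such stretch at the saddle point, and these stretches' zero-point energy comes off the barrier; all other modes together close again 5.0 kcal/mol of the gap of 8.1 kcal/mol that the modes above 2,500 cm-1 put between the two zero-point steps.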